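`CCO[C:3](=[CH2:9])[CH2:6][Se@:2](C)=[O:8]`

The bonds of this step change within a ring of five reacting atoms at the saddle point: Se2, O8, C9, C3 and C6, in that order around the ring, with C6 joined back to Se2. The reaction as drawn is `CCO[C:3](=[CH2:9])[CH2:6][Se@:2](C)=[O:8]>>CCO[C:3]([CH2:9][O:8][Se:2]C)=[CH2:6]`. As drawn, from left to right, this step is a [2,3]-sigmatropic rearrangement of an allylic sulfoxide or selenoxide (the Mislow-Evans type).

The reactant, `[CH2:9]=[C:3]([CH2:6][Se@:2](C)=[O:8])OCC`, is a single neutral molecule with no formal charges as drawn. Its selenium, Se2, bears three groups: a methyl group, the oxygen O8 through a double bond, and the methylene carbon C6. The drawing marks Se2 as a stereocentre. C6 carries two hydrogens and links Se2 to C3. C3 is the inner carbon of a carbon-carbon double bond and also bears an ethoxy group through that group's oxygen. The outer carbon of the double bond is C9, a methylene end with two hydrogens. The chain of reacting atoms therefore runs O8, Se2, C6, C3, C9, and its two ends are the atoms that must bond.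

Five bonds change. C9-O8 forms, between two atoms that are unconnected in the reactant. C6-Se2 breaks. C3-C6 rises to a double bond. C9-C3 drops to a single bond. Se2-O8 drops to a single bond. The ethoxy group remains on C3 and the methyl group remains on Se2, and each hydrogen remains on its carbon.

New in the product, `[CH2:6]=[C:3]([CH2:9][O:8][Se:2]C)OCC`, is an oxygen that bridges C9 and Se2, a selenium with two single bonds and no stereocentre mark, and a double bond on C3 that ends at C6.

Both barriers count from the reactant at its lowest located minimum, at B3LYP-D3(BJ)/def2-SVP in the gas phase, with geometries and harmonic frequencies of that level; in this class one molecule passes through the saddle point. The energy that vibrations keep at absolute zero, the zero-point energy, differs between starting point and saddle point: that difference is added. A correction of -0.6 kcal/mol leads from 13.6 kcal/mol in electronic energy to 13.0 kcal/mol with zero-point energy. 114 reactions counted for the class: a median correction of -0.7 kcal/mol, four in five between -1.0 kcal/mol and -0.5 kcal/mol. For a further reaction of the class: its electronic barrier less 0.7 kcal/mol, margin 0.3 kcal/mol: enough in at least four of five counted reactions. For this reaction the median correction gives 12.9 kcal/mol, the computed barrier 13.0 kcal/mol: a gap of 0.1 kcal/mol, inside the margin. With the geometries unchanged, a better level, ωB97M-V/def2-TZVP, gives this step an electronic barrier of 23.3 kcal/mol.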